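As drawn, `C[C:5](=O)[N:4](C)/[CH:6]=[N:1]/c1cccc([N+](=O)[O-])c1>>C[C:5](=O)[N:1](c1cccc([N+](=O)[O-])c1)/[CH:6]=[N:4]/C` starts from a molecule whose acetyl group sits on N4, beside a methyl group on the same nitrogen. C6 carries one hydrogen and links N4 to N1, and N1 bears a phenyl ring with a nitro group in the meta position. On the right-hand side the acetyl group stands on N1, beside that ring, while N4 keeps its methyl group and its link to C6. The step drawn here, read from left to right, is a 1,3-shift of an acyl group between the two nitrogens of an amidine. Between the two sides, C5-N1 forms and C5-N4 breaks. N4-C6 rises to a double bond and C6-N1 drops to a single bond. Both nitrogens involved are joined to C6, and C5 has to leave one of them and reach the other.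

Several questions stand open at this point. How high is the saddle point that connects these structures? How far does that number differ from one level of theory to another? What happens to the reaction energy across the same levels?

The saddle point and the minima on both sides were optimised at B3LYP-D3(BJ)/def2-SVP, and each further level below is a single point on those geometries. The level is B3LYP-D3(BJ)/def2-SVP in the gas phase and the energies are given in electronic energy, unless something else is named; a barrier is counted from the reactant at its lowest located minimum. For the step itself, the calculation arrives at a 39.0 kcal/mol barrier in electronic energy above the reactant at its lowest located minimum at B3LYP-D3(BJ)/def2-SVP in the gas phase. Those structures also yield a 6.9 kcal/mol reaction energy in electronic energy between the separate, relaxed molecules of the two sides at B3LYP-D3(BJ)/def2-SVP in the gas phase.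

Take first the level that omits the dispersion term and keeps the basis set. It gives a 39.4 kcal/mol barrier in electronic energy above the reactant at its lowest located minimum at B3LYP/def2-SVP//B3LYP-D3(BJ)/def2-SVP in the gas phase. Its counterpart for the reaction is an 8.3 kcal/mol reaction energy in electronic energy between the separate, relaxed molecules of the two sides at B3LYP/def2-SVP//B3LYP-D3(BJ)/def2-SVP in the gas phase. At B3LYP-D3(BJ)/def2-SVP, in electronic energy, the D3(BJ) dispersion term moves the barrier, counted from the reactant at its lowest located minimum, by 0.5 kcal/mol, which counts as about the same.

Next comes a change of basis set alone, with the dispersion term retained. That single point delivers a 39.2 kcal/mol barrier in electronic energy above the reactant at its lowest located minimum at B3LYP-D3(BJ)/def2-TZVP//B3LYP-D3(BJ)/def2-SVP in the gas phase. The reaction is assigned a 6.6 kcal/mol reaction energy in electronic energy between the separate, relaxed molecules of the two sides at B3LYP-D3(BJ)/def2-TZVP//B3LYP-D3(BJ)/def2-SVP in the gas phase. Going from B3LYP-D3(BJ)/def2-SVP to B3LYP-D3(BJ)/def2-TZVP//B3LYP-D3(BJ)/def2-SVP, in electronic energy in the gas phase, moves the barrier, counted from the reactant at its lowest located minimum, by 0.2 kcal/mol, which counts as about the same.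

The third single point in this family swaps the basis set once more and omits the dispersion term. This one reports a 40.1 kcal/mol barrier in electronic energy above the reactant at its lowest located minimum at B3LYP/6-31G(d)//B3LYP-D3(BJ)/def2-SVP in the gas phase. For the reaction it has a 7.9 kcal/mol reaction energy in electronic energy between the separate, relaxed molecules of the two sides at B3LYP/6-31G(d)//B3LYP-D3(BJ)/def2-SVP in the gas phase. Going from B3LYP-D3(BJ)/def2-SVP to B3LYP/6-31G(d)//B3LYP-D3(BJ)/def2-SVP, in electronic energy in the gas phase, raises the barrier, counted from the reactant at its lowest located minimum, by 1.1 kcal/mol.

Two levels remain, each with a functional and a basis set of its own. The first of them yields a 42.0 kcal/mol barrier in electronic energy above the reactant at its lowest located minimum at M06-2X/6-311+G(d,p)//B3LYP-D3(BJ)/def2-SVP in the gas phase. Its figure for the reaction is a 6.4 kcal/mol reaction energy in electronic energy between the separate, relaxed molecules of the two sides at M06-2X/6-311+G(d,p)//B3LYP-D3(BJ)/def2-SVP in the gas phase. Going from B3LYP-D3(BJ)/def2-SVP to M06-2X/6-311+G(d,p)//B3LYP-D3(BJ)/def2-SVP, in electronic energy in the gas phase, raises the barrier, counted from the reactant at its lowest located minimum, by 3.1 kcal/mol. The second of them yields a 40.6 kcal/mol barrier in electronic energy above the reactant at its lowest located minimum at ωB97X-D/def2-TZVP//B3LYP-D3(BJ)/def2-SVP in the gas phase. The reaction there carries a 6.1 kcal/mol reaction energy in electronic energy between the separate, relaxed molecules of the two sides at ωB97X-D/def2-TZVP//B3LYP-D3(BJ)/def2-SVP in the gas phase. Going from B3LYP-D3(BJ)/def2-SVP to ωB97X-D/def2-TZVP//B3LYP-D3(BJ)/def2-SVP, in electronic energy in the gas phase, raises the barrier, counted from the reactant at its lowest located minimum, by 1.7 kcal/mol.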